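`O=[C:6]=[CH2:7].CC(C)(C)[CH:3]=[C:4]=O`

Two new bonds have to be made. C7-C4 forms between the methylene end of `[CH2:7]=[C:6]=O` and the central carbon of `CC(C)(C)[CH:3]=[C:4]=O`. C6-C3 forms between the central carbon of `[CH2:7]=[C:6]=O` and the carbon of `CC(C)(C)[CH:3]=[C:4]=O` that bears the tert-butyl group. C7-C6 drops to a single bond, and C3-C4 drops to a single bond. Each new bond thus joins an end carbon of one molecule to the central carbon of the other. The drawn product `CC(C)(C)[CH:3]1[C:6](=O)[CH2:7][C:4]1=O` has a four-membered ring of C3, C6, C7 and C4, with a carbonyl group on C4 and another on C6.

The step drawn here, read from left to right, is a [2+2] cycloaddition of two ketenes to a cyclobutane-1,3-dione.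

Where does the saddle point of this step come from? The calculation locates it at B3LYP-D3(BJ)/def2-SVP in the gas phase, and the minima on both sides are optimised at that level too. Every other level here is a single point on those geometries.

What, then, does leaving the geometry's own level do to the barrier? To set the terms, unless something else is named, an energy here is an electronic energy at B3LYP-D3(BJ)/def2-SVP in the gas phase, and a barrier is counted from the separated molecules.

The first single point keeps the basis set of the geometry's own level, and there in electronic energy in the gas phase, the change from B3LYP-D3(BJ)/def2-SVP to B3LYP/def2-SVP//B3LYP-D3(BJ)/def2-SVP raises the barrier, counted from the separated molecules, by 4.8 kcal/mol. The second names another basis set, and with it in electronic energy in the gas phase, the change from B3LYP-D3(BJ)/def2-SVP to B3LYP/6-31G(d)//B3LYP-D3(BJ)/def2-SVP raises the barrier, counted from the separated molecules, by 3.4 kcal/mol (this shift includes the effect of dropping the dispersion correction). The third differs in functional and in basis set, and for it in electronic energy in the gas phase, the change from B3LYP-D3(BJ)/def2-SVP to M06-2X/6-311+G(d,p)//B3LYP-D3(BJ)/def2-SVP raises the barrier, counted from the separated molecules, by 4.3 kcal/mol. The fourth keeps that basis set and names another functional, and here in electronic energy in the gas phase, the change from B3LYP-D3(BJ)/def2-SVP to ωB97X-D/6-311+G(d,p)//B3LYP-D3(BJ)/def2-SVP raises the barrier, counted from the separated molecules, by 3.8 kcal/mol.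

How high is the barrier itself at each of these levels? The optimised structures start the list with a barrier in electronic energy above the separated molecules at B3LYP-D3(BJ)/def2-SVP in the gas phase that comes to 16.1 kcal/mol. The first single point yields a barrier in electronic energy above the separated molecules at B3LYP/def2-SVP//B3LYP-D3(BJ)/def2-SVP in the gas phase that comes to 20.9 kcal/mol. The second has a barrier in electronic energy above the separated molecules at B3LYP/6-31G(d)//B3LYP-D3(BJ)/def2-SVP in the gas phase that comes to 19.5 kcal/mol. The third supplies a barrier in electronic energy above the separated molecules at M06-2X/6-311+G(d,p)//B3LYP-D3(BJ)/def2-SVP in the gas phase that comes to 20.4 kcal/mol. The fourth closes the list with a barrier in electronic energy above the separated molecules at ωB97X-D/6-311+G(d,p)//B3LYP-D3(BJ)/def2-SVP in the gas phase that comes to 19.9 kcal/mol.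

What remains is the whole step, from the two separate ketenes to the finished ring, taken in the same order of levels. The optimised structures give a reaction energy of -29.0 kcal/mol in electronic energy between the separate, relaxed molecules of the two sides at B3LYP-D3(BJ)/def2-SVP in the gas phase. The first single point yields a reaction energy of -23.0 kcal/mol in electronic energy between the separate, relaxed molecules of the two sides at B3LYP/def2-SVP//B3LYP-D3(BJ)/def2-SVP in the gas phase. The second has a reaction energy of -25.0 kcal/mol in electronic energy between the separate, relaxed molecules of the two sides at B3LYP/6-31G(d)//B3LYP-D3(BJ)/def2-SVP in the gas phase. The third supplies a reaction energy of -26.4 kcal/mol in electronic energy between the separate, relaxed molecules of the two sides at M06-2X/6-311+G(d,p)//B3LYP-D3(BJ)/def2-SVP in the gas phase. The fourth closes with a reaction energy of -29.5 kcal/mol in electronic energy between the separate, relaxed molecules of the two sides at ωB97X-D/6-311+G(d,p)//B3LYP-D3(BJ)/def2-SVP in the gas phase.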